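Problem. A methyl-substituted cyclopropene that carries a nitroso group on one of its doubly bonded ring carbons rearranges to an open-chain ketone with a cyano group: `C[C@H]1[C:4]([N:9]=[O:2])=[C:6]1C>>C[C@@H]([C:4]#[N:9])[C:6](C)=[O:2]`. How high is the barrier, and what are the lengths of the three forming and breaking bonds at the transition state? On the convention of the answer: barriers are counted from the reactant as the data set optimised it; unless something else is named they are given in enthalpy, in the gas phase, at B97-D3/def2-mSVP. Bond orders, charges and any energy named at B3LYP-D3(BJ)/def2-SVP are ours, on the geometries of the data set of Grambow, Pattanaik and Green; the energies at B97-D3/def2-mSVP are that set's own; it checked that the motion of the imaginary mode fits the bonds that change, and it reports no path followed down from the saddle point. The data set lists this step in the opposite direction: the side told here as the reactant is the one that it lists as the product, and the barrier told here is counted from the data set's own energies of the saddle point and of that side.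

Solution. The drawn structures settle which bonds change. In the reactant `C[C@H]1[C:4]([N:9]=[O:2])=[C:6]1C`, C4 and C6 are the two doubly bonded carbons of the three-membered ring. C4 bears the nitroso group through N9, and C6 bears a methyl group. In the product `C[C@@H]([C:4]#[N:9])[C:6](C)=[O:2]`, there is no ring. C4 is the carbon of a cyano group, and C6 is the carbon of a carbonyl group whose oxygen is O2. Between the two pictures C4-C6 breaks, N9-O2 breaks, and C6-O2 forms. The saturated carbon with its methyl group is bonded to both C4 and C6 on either side of the arrow. The four reacting atoms, C4, N9, O2 and C6, form a ring of four atoms at the transition state.

The next question is what this transition state looks like. The forecaster reasoned that the reactant combines a cyclopropene with a weak nitroso group, while the product was thought to hold two very stable groups and no ring. A very large driving force was therefore expected. The forecaster argued that the energy stored in the ring would begin to be released as soon as the ring bond stretches, so that the transition state should be close to the reactant in shape. The nitrogen-oxygen bond was expected to be only somewhat stretched from a double bond, and the new carbon-oxygen contact was expected to be long. On the height of the barrier, the forecaster thought that the four-membered array would force the oxygen toward the ring carbon at an awkward angle, but that the pull toward the product should keep the cost moderate.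

For the geometry, the calculation gives N9-O2 at 1.23 Å in the reactant as the data set optimised it and C4-C6 at 1.33 Å. At the saddle point it gives 1.42 Å for C4-C6 and 1.32 Å for N9-O2 and 2.08 Å for C6-O2 at the transition state. For reference, the finished carbonyl group has C6-O2 at 1.22 Å in the product as the data set optimised it. On the breaking nitroso bond: the blind forecast of 1.42 Å for N9-O2 at the transition state is 0.10 Å longer than the calculated value and counts as a hit. On the forming bond to oxygen: the forecast of 2.05 Å for C6-O2 is 0.03 Å shorter than the calculated value and counts as a hit.

How far have the bonds changed in electronic terms? Here the charges are IAO charges and the bond orders are of Wiberg's kind, in the IAO basis, at B3LYP-D3(BJ)/def2-SVP on the data set's geometries. On the share of each: C4-C6 stands at 28% of its change in bond order at the transition state, N9-O2 stands at 19% of its change in bond order, and C6-O2 stands at 18% of its change in bond order. On the two bonds to oxygen: N9-O2 and C6-O2 are about equally far along at the transition state. As an average, the three forming and breaking bonds have made 22% of their change in bond order on average at the transition state, and the transition state is early. The fourth side of the ring appears as C4-N9 with a bond order of 1.43 at the transition state. The charges describe the polarity of the new contact: the calculation gives C6 with a charge of 0.05 e in the reactant as the data set optimised it and O2 with a charge of -0.27 e, and then C6 with a charge of 0.21 e at the transition state and O2 with a charge of -0.32 e.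

The energies remain. For the balance between the two sides the calculation gives a reaction energy of -92.8 kcal/mol in enthalpy at B97-D3/def2-mSVP in the gas phase (between the two sides as the data set optimised them). For the climb to the four-membered saddle point it gives a barrier of 47.2 kcal/mol in enthalpy at B97-D3/def2-mSVP in the gas phase (above the reactant as the data set optimised it). On this height: the blind forecast of 22.0 kcal/mol for the barrier in enthalpy at B97-D3/def2-mSVP in the gas phase (above the reactant as the data set optimised it) lies 25.2 kcal/mol under the calculated value. The way back, from the cyano ketone to the nitroso cyclopropene, has a reverse barrier of 140.0 kcal/mol in enthalpy at B97-D3/def2-mSVP in the gas phase (above the product as the data set optimised it).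

In short: a barrier of 47.2 kcal/mol in enthalpy at B97-D3/def2-mSVP in the gas phase (above the reactant as the data set optimised it); C4-C6 at 1.42 Å and N9-O2 at 1.32 Å and C6-O2 at 2.08 Å at the transition state.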